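What could the forecaster see? It saw the structures, the bonds that change, the level, the medium and the question. It saw no number of the calculation. I begin in the same place, with the drawing: `C[N:2]=[N+:3]=[N-:6].COC(=O)C[C:5]#[C:4]C>>COC(=O)C[c:5]1[n:6][n:3][n:2](C)[c:4]1C`

The step drawn here, read from left to right, is a 1,3-dipolar cycloaddition of an azide to an alkyne.

Partner A is `C[N:2]=[N+:3]=[N-:6]`, which bears N2, N3 and N6, and partner B is `C[C:4]#[C:5]CC(=O)OC`, which bears C4 and C5.

I read the labels one at a time. N2 carries the methyl group of partner A. N3 stands in the middle of the chain, with a formal positive charge. N6 is the end nitrogen, with a formal negative charge. In partner B, C4 and C5 share the triple bond. C4 carries a methyl group. C5 carries a methylene group, and that methylene carries the ester group. Two bonds must form: N2-C4 and N6-C5. No drawn bond breaks. The drawn product holds a five-membered ring of C4, C5, N6, N3 and N2. The methyl group stays on N2, the other methyl group stays on C4, and the methylene stays on C5. That is all I can read off the drawing.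

Now I follow the forecaster. The forecaster reasoned that the methylene insulated the ester from the triple bond. It reasoned that neither alkyne end was strongly activated. The forecaster judged partner A an unactivated dipole as well. It concluded that this would be a slow thermal addition. It guessed one figure for the barrier on those grounds.

The forecaster reasoned about the two distances next. The forecaster mistook N6 for the more nucleophilic end of the dipole, which in an azide is the substituted nitrogen, N2. It thought C5 was the slightly more electrophilic alkyne carbon because of the side chain on it, probably wrongly, as that chain's inductive pull should leave C4 the more electrophilic one. On the forecaster's premises, N6-C5 should be the shorter bond at the transition state. N2-C4 should be the longer one, joining the substituted nitrogen to the methyl-bearing carbon. The forecaster guessed a separate distance for each.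

One question remained for the forecaster. The forecaster inferred that both distances would stay remote from the final ring bonds. It concluded that the transition state would come before much bonding had developed. It judged that this would be an early transition state.

Now I open the calculation, and here the level is ωB97M-V/def2-TZVP//B3LYP-D3(BJ)/def2-SVP in the gas phase, energies are told in electronic energy and a barrier is measured from the separated molecules, save where something else is named.

I start with what the two partners pay to reach the saddle-point shape, and what they get back from each other. The 17.5 kcal/mol of electronic energy to distort partner A, the 8.5 kcal/mol of electronic energy to distort partner B and the electronic interaction energy of -12.4 kcal/mol between them add up to the barrier of 13.6 kcal/mol in electronic energy above the separated molecules at B3LYP-D3(BJ)/def2-SVP in the gas phase.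

Which orbital pairing has the narrower gap? The gap from the HOMO of partner A to the LUMO of partner B at B3LYP-D3(BJ)/def2-SVP, 7.2 eV, is larger than the gap from the HOMO of partner B to the LUMO of partner A at B3LYP-D3(BJ)/def2-SVP, 6.2 eV.

Next, the height to compare. Here the calculation gives a 19.4 kcal/mol barrier above the separated molecules, in electronic energy at ωB97M-V/def2-TZVP//B3LYP-D3(BJ)/def2-SVP in the gas phase. The blind forecast of 28.0 kcal/mol for the barrier in electronic energy above the separated molecules at ωB97M-V/def2-TZVP//B3LYP-D3(BJ)/def2-SVP in the gas phase proved 8.6 kcal/mol too high.

At the other end of the path stands a reaction energy that comes to -77.2 kcal/mol between the separate, relaxed molecules of the two sides, in electronic energy at ωB97M-V/def2-TZVP//B3LYP-D3(BJ)/def2-SVP in the gas phase.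

I go back to the saddle point and look at its shape. The optimised structure has a single imaginary frequency of 350i cm-1. I take the forming bonds one at a time. The structure shows N2-C4 at 2.28 Å at the transition state. The forecast of 2.30 Å for N2-C4 proved 0.02 Å too long, which counts as a hit.

Now the other forming bond. The structure shows N6-C5 at 2.17 Å. The forecast of 2.20 Å for N6-C5 proved 0.03 Å too long, which counts as a hit.

For scale I look at the finished ring, which has N2-C4 at 1.36 Å at the product end of the path and N6-C5 at 1.36 Å.

Lengths are settled. Now I want the bonding itself. The bond orders are of Wiberg's kind, in the IAO basis and the charges are IAO charges, at B3LYP-D3(BJ)/def2-SVP. The forming bonds carry a bond order of 0.23 for N2-C4 at the transition state and a bond order of 0.29 for N6-C5. The neighbouring bonds show a bond order of 1.48 for N2-N3, a bond order of 2.09 for N3-N6 and a bond order of 2.49 for C4-C5.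

How does the path run? Along the path the bonds change in one stage. The two forming bonds have a synchronicity of 0.92 at the transition state. N6-C5 and N2-C4 are about equally far along at the transition state.

The motion across the saddle point is the next thing I check. Of the stretching of the two forming bonds in the imaginary mode, N6-C5 makes up 66%.

How far have the bonds come? N2-C4 has covered 18% of the way to its product bond order at the transition state. N6-C5 has covered 21% of the way to its product bond order. The two forming bonds have made 20% of their change in bond order on average. The blind forecast that the transition state would be early holds: this is an early transition state.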